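The ring of atoms in which the bonds change is the thing to find in this reaction: `CC(C)/[CH:1]=[S+:3]/[O-:2].c1coc([CH:8]=[CH2:5])n1>>CC(C)[C@@H:1]1[S:3][O:2][C@@H:8](c2ncco2)[CH2:5]1`. As drawn, from left to right, this step is a 1,3-dipolar cycloaddition of a sulfine (a thiocarbonyl oxide) to an alkene. This sulfine has two forms, and this step starts from the one with the larger group on carbon across from the oxygen; its barrier and reaction energy count from that form alone. At the saddle point that ring holds five atoms, the reacting atoms C1, S3, O2, C8 and C5, and the transition state is exo. The sulfine `CC(C)/[CH:1]=[S+:3]/[O-:2]` brings three of them: C1 carries an isopropyl group and one hydrogen and is double-bonded to S3, which bears the formal positive charge, and S3 carries O2, which bears the formal negative charge. The alkene `[CH2:5]=[CH:8]c1ncco1` brings the other two: C5 is a bare methylene end, double-bonded to C8, and C8 carries one hydrogen and an oxazole ring, attached through the ring carbon that lies between the ring oxygen and the ring nitrogen. Two bonds form, C1-C5 and O2-C8. C1-S3 drops to a single bond, and C5-C8 drops to a single bond. The product is neutral, with a new saturated ring in which sulfur and oxygen are neighbours: C1 now bears the isopropyl group, C8 bears the oxazole ring and the oxygen, and each of these two carbons is a drawn stereocentre. The two barriers told here count from the separated molecules; in this class two molecules meet at the saddle point; all at B3LYP-D3(BJ)/def2-SVP, geometries and harmonic frequencies too, as ideal gases at 298.15 K and 1 atm each. A Gibbs free energy of activation adds to the electronic barrier the changes in zero-point energy, thermal enthalpy and, times minus the temperature, entropy. The electronic barrier of this step, 4.3 kcal/mol, becomes 18.7 kcal/mol in free energy: the correction amounts to +14.4 kcal/mol. Taken alone the entropy term amounts to +13.6 kcal/mol; joining two freely moving molecules into one unit at the saddle point trades translation and rotation for vibration. Counted over 491 of the class's steps, the correction has a median of +14.9 kcal/mol; the middle four fifths reach from +14.0 kcal/mol to +15.8 kcal/mol; the step told here lies inside that range. On a further step of the class add 14.9 kcal/mol to the electronic barrier and keep a margin of 0.9 kcal/mol: that held in at least four of five counted steps. Here: 19.2 kcal/mol by the sum, 18.7 kcal/mol by the calculation: 0.5 kcal/mol apart, inside the margin. A basis as small as def2-SVP describes oxidised sulfur poorly. This step's electronic barrier is better taken from ωB97M-V/def2-TZVP, which on the same geometries gives 16.3 kcal/mol.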